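`C/[CH:6]=[CH:5]/[CH:2]=[CH:9]/CO.C[CH:8]=[O:3]>>C[C@H:6]1[CH:5]=[CH:2][C@@H:9](CO)[O:3][C@H:8]1C`

`CO/[CH:9]=[CH:2]/[CH:5]=[CH:6]/C.C[CH:8]=[O:3]>>CO[C@@H:9]1[CH:2]=[CH:5][C@H:6](C)[C@H:8](C)[O:3]1`

As drawn, from left to right, either reaction is a hetero-Diels-Alder reaction of a diene with a heterodienophile.

Both the hydroxymethyl member and the methoxy member use the same heterodienophile, acetaldehyde, in which the carbon C8 carries a methyl group and is double-bonded to O3. Both also have the same four-carbon diene chain, C6=C5-C2=C9, with a methyl group on the terminal carbon C6. The bond changes as drawn are common to the two reactions. Two new bonds form, C6-C8 and C9-O3, and no bond breaks. C8-O3, C6-C5 and C2-C9 each drop to a single bond, and C5-C2 rises to a double bond. The one group that is changed stands on C9, the other terminal carbon of the diene, an atom that gains a bond. In the hydroxymethyl member, C9 carries a methylene carbon that bears a hydroxyl group. In the methoxy member, C9 carries the oxygen of a methoxy group directly. Each product is a six-membered ring of O3, C8, C6, C5, C2 and C9, with methyl groups on C6 and C8 and the varied group on C9. In the methoxy member's product, C9 is bonded to two oxygen atoms; in the hydroxymethyl member's product, to one.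

A barrier means, for both members, the height above the separated molecules; electronic energy and the level B3LYP-D3(BJ)/def2-SVP hold for every barrier here; no structure is optimised anew in the solvent model: the geometries are the gas-phase ones; at 1.0 kcal/mol or less a gap counts as too close to call.

The barriers in the gas phase are 16.2 kcal/mol for the hydroxymethyl member and 15.8 kcal/mol for the methoxy member, a gap of 0.4 kcal/mol: too close to call.

In a conductor-like polarizable continuum model of acetonitrile the calculation gives 19.7 kcal/mol for the hydroxymethyl member and 17.7 kcal/mol for the methoxy member: the two lie 2.0 kcal/mol apart, and the methoxy member has the lower barrier.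

Set against the gas phase, the conductor-like model of acetonitrile moves the hydroxymethyl member's barrier by +3.5 kcal/mol and the methoxy member's by +1.9 kcal/mol; the methoxy member's barrier less the hydroxymethyl member's makes a gap of -0.4 kcal/mol before the change and of -2.0 kcal/mol after, a move of 1.6 kcal/mol.

Over 501 counted pairs, made of 513 reactions of this class, a barrier's move has a median size of 0.9 kcal/mol, a gap's move one of 0.6 kcal/mol, and eight of ten gaps move by no more than 1.3 kcal/mol; the order that is called in the gas phase, in 350 pairs, stands in the conductor-like model of acetonitrile in 322, is turned round in none and is too close to call in 28; the count holds this pair too.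

With a further pair of the class in view, take the gap in the gas phase as the estimate of the gap in the conductor-like model of acetonitrile, usually to within 1.3 kcal/mol; against a gap's 0.6 kcal/mol, a barrier's own median move is 0.9 kcal/mol: more, but not twice as much; these numbers are on the change of medium alone, not on how true the continuum model is.

For this pair the gap's move is 1.6 kcal/mol: beyond the 1.3 kcal/mol of eight in ten; too close to call in the gas phase, the pair's order is called in the conductor-like model of acetonitrile: the methoxy member has the lower barrier.

How often such an estimate holds was counted on some computed cases of the class; for further cases it may hold less often.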